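As drawn, the groups on and beside the reacting atoms can be read directly from `Cl[C:4]1=[CH:9]C[CH:1]=[CH:7]1.C/[N:8]=[CH:3]/c1cc(F)cc(F)c1>>C[N:8]1[C@H:9]2C[C@H:1]([CH:7]=[C:4]2Cl)[C@@H:3]1c1cc(F)cc(F)c1`. In the five-membered ring, C4 carries the chlorine and is bonded to C9, while C9 and C1 are joined through a methylene group. C7 stands between C1 and C4 and carries only hydrogen. In the imine, C3 carries the difluorophenyl ring and N8 carries the methyl group.

The step drawn here, read from left to right, is a hetero-Diels-Alder reaction of a diene with a heterodienophile.

C1-C3 forms and C9-N8 forms. C7-C4 rises to a double bond, C1-C7 drops to a single bond, C4-C9 drops to a single bond and C3-N8 drops to a single bond. The reacting atoms form a ring of six atoms at the transition state, which is endo.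

The forecaster reasoned that the ring would hold the diene ends ready for the approach. The forecaster judged the imine a moderate partner for the diene. The chlorine on C4 was thought to make the diene a bit less electron rich. The forecaster thought the two fluorines would lower the imine orbital energy and help the reaction a little. The forecaster inferred a barrier for the uncatalysed reaction from these features.

How high is the climb? What follows is electronic energy at ωB97M-V/def2-TZVP on geometries from B3LYP-D3(BJ)/def2-SVP in the gas phase, with each barrier counted from the separated molecules, wherever nothing else is named. The calculation arrives at a barrier of 25.1 kcal/mol at ωB97M-V/def2-TZVP//B3LYP-D3(BJ)/def2-SVP in the gas phase, in electronic energy, above the separated molecules. The blind forecast of 22.0 kcal/mol for the barrier in electronic energy above the separated molecules at ωB97M-V/def2-TZVP//B3LYP-D3(BJ)/def2-SVP in the gas phase lies 3.1 kcal/mol under the calculated value.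

The same saddle point carries other numbers as the kind of energy changes. Zero-point energy brings a barrier of 26.8 kcal/mol at ωB97M-V/def2-TZVP//B3LYP-D3(BJ)/def2-SVP in the gas phase, in electronic energy with zero-point energy, above the separated molecules. Enthalpy comes with a barrier of 26.2 kcal/mol at ωB97M-V/def2-TZVP//B3LYP-D3(BJ)/def2-SVP in the gas phase, in enthalpy, above the separated molecules.

The next quantity is the one on which a rate constant depends: the difference between the saddle point and the starting point of the count, with thermal and entropic terms included at both ends. The harmonic treatment yields a barrier of 40.5 kcal/mol at ωB97M-V/def2-TZVP//B3LYP-D3(BJ)/def2-SVP in the gas phase, in free energy (harmonic, 1 atm), above the separated molecules. The treatment of low modes yields a barrier of 41.5 kcal/mol at ωB97M-V/def2-TZVP//B3LYP-D3(BJ)/def2-SVP in the gas phase, in free energy (low modes after Grimme, 1 atm), above the separated molecules. A change of standard state leads to a barrier of 38.6 kcal/mol at ωB97M-V/def2-TZVP//B3LYP-D3(BJ)/def2-SVP in the gas phase, in free energy (harmonic, 1 M), above the separated molecules, and to a barrier of 39.6 kcal/mol at ωB97M-V/def2-TZVP//B3LYP-D3(BJ)/def2-SVP in the gas phase, in free energy (low modes after Grimme, 1 M), above the separated molecules.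

The other starting point is the complex that the two partners form. There the calculation has a barrier of 30.6 kcal/mol at ωB97M-V/def2-TZVP//B3LYP-D3(BJ)/def2-SVP in the gas phase, in electronic energy, above the complex of the two partners. The corresponding climb with the treatment of low modes is a barrier of 33.6 kcal/mol at ωB97M-V/def2-TZVP//B3LYP-D3(BJ)/def2-SVP in the gas phase, in free energy (low modes after Grimme, 1 atm), above the complex of the two partners. Counted from the complex of the two partners the barrier in electronic energy at B3LYP-D3(BJ)/def2-SVP in the gas phase is 7.6 kcal/mol higher than counted from the separated molecules. One caution: in a basis of this size each partner borrows the other's basis functions once the two are close, which lowers the complex and the transition state by a few kcal/mol against the separated molecules (basis-set superposition).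

The forecaster reasoned that the step would trade two pi bonds for two sigma bonds in a bicyclic product. The forecaster reasoned that a carbon-nitrogen pi bond would make the reaction release somewhat less energy than a carbon-carbon pi bond.

The step ends in a -16.4 kcal/mol reaction energy at ωB97M-V/def2-TZVP//B3LYP-D3(BJ)/def2-SVP in the gas phase, in electronic energy, between the separate, relaxed molecules of the two sides. The blind forecast of -20.0 kcal/mol for the reaction energy in electronic energy between the separate, relaxed molecules of the two sides at ωB97M-V/def2-TZVP//B3LYP-D3(BJ)/def2-SVP in the gas phase lies 3.6 kcal/mol under the calculated value. The path itself has a -10.9 kcal/mol reaction energy at ωB97M-V/def2-TZVP//B3LYP-D3(BJ)/def2-SVP in the gas phase, in electronic energy, between the minima at the two ends of the path. A second figure is a -6.7 kcal/mol reaction energy at B3LYP-D3(BJ)/def2-SVP in the gas phase, in electronic energy, between the minima at the two ends of the path.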